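I begin with what the forecaster could see. It saw the two structures, the bonds that change, the level and the medium. It saw no number of the calculation.

I take the drawing now: `CC[N:8]=[N+:1]=[N-:5].C[C:4]#[C:3]C(F)F>>CC[n:8]1[n:1][n:5][c:3](C(F)F)[c:4]1C`. As drawn, from left to right, this step is a 1,3-dipolar cycloaddition of an azide to an alkyne. Partner A is `CC[N:8]=[N+:1]=[N-:5]`, which bears N1, N5 and N8, and partner B is `C[C:4]#[C:3]C(F)F`, which bears C3 and C4.

I read the atoms. N8 carries the ethyl group. N1 is the middle nitrogen and N5 the terminal one. C4 carries the methyl group. C3 carries the difluoromethyl group. Two bonds must form: N8-C4 and N5-C3. The product ring has five atoms: N8, N1, N5, C3 and C4.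

Now the forecast, step by step. The forecaster reasoned that both partners would have to bend out of linearity before bonding starts. That distortion should make up the cost of the barrier. The difluoromethyl group on C3 should pull electrons away and lower the empty orbital of the alkyne. That should ease the barrier somewhat against a plain dialkyl alkyne. The forecaster guessed a figure for the barrier from an internal alkyne with an alkyl azide and a moderate acceptor.

The lengths come next. The forecaster mistook N5 for the more nucleophilic end of the azide, which is in fact the substituted nitrogen N8. From that premise it reasoned that the polarised alkyne would pair N5 with C3, probably mistaking C3 for the more electrophilic carbon, which should be C4. The forecaster expected N5-C3 to be the shorter of the forming bonds and N8-C4 the longer. The forecaster judged that the fragments would already be bent toward the product. The forecaster concluded that the transition state would be central.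

I turn to the calculation and take the lengths one at a time. The optimised saddle point has N5-C3 at 2.18 Å at the transition state. The forecast of 2.15 Å for N5-C3 came out 0.03 Å too short, which counts as a hit. On the ethyl side I find N8-C4 at 2.21 Å. The forecast of 2.27 Å for N8-C4 came out 0.06 Å too long, which counts as a hit. For scale I need the finished ring, which has N8-C4 at 1.36 Å at the product end of the path and N5-C3 at 1.36 Å.

Lengths are one measure. I want a second one. The bond orders are of Wiberg's kind, in the IAO basis and the charges are IAO charges, at B3LYP-D3(BJ)/def2-SVP. I start with the new bonds. The bond order of N8-C4 at the transition state, 0.26, and that of N5-C3, 0.29, are about the same. The partners' own bonds stand at an N8-N1 bond order of 1.47 at the transition state, an N1-N5 bond order of 2.12 and a C4-C3 bond order of 2.47. I check the balance between the new bonds. The saddle point has a synchronicity of 0.98 at the transition state. N5-C3 and N8-C4 are about equally far along at the transition state.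

I commit to a position on the path now. On average the two forming bonds stand at 21% of their change in bond order at the transition state. The blind forecast that the transition state would be central does not hold: this is an early transition state. The path has a single stage.

Now the energies, and I fix their ground rules at once. Barriers are counted from the complex of the two partners; unless something else is named they are given in electronic energy, in the gas phase, at ωB97M-V/def2-TZVP//B3LYP-D3(BJ)/def2-SVP. The path closes with a reaction energy of -73.6 kcal/mol in electronic energy between the minima at the two ends of the path at ωB97M-V/def2-TZVP//B3LYP-D3(BJ)/def2-SVP in the gas phase. I test the medium next. Going from the gas phase to the SMD (solvation model based on density) continuum model of acetonitrile at B3LYP-D3(BJ)/def2-SVP, in electronic energy, moves the barrier, counted from the complex of the two partners, by 0.9 kcal/mol, which counts as about the same. Going from the gas phase to the SMD (solvation model based on density) continuum model of toluene at B3LYP-D3(BJ)/def2-SVP, in electronic energy, moves the barrier, counted from the complex of the two partners, by 0.6 kcal/mol, which counts as about the same.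

Last comes the height itself. With the saddle point and the minima on both sides kept as optimised at B3LYP-D3(BJ)/def2-SVP, the barrier in electronic energy above the complex of the two partners in the gas phase comes to 20.8 kcal/mol at B3LYP-D3(BJ)/def2-SVP, 21.4 kcal/mol at B3LYP/6-31G(d), 23.9 kcal/mol at ωB97X-D/6-311+G(d,p), 23.6 kcal/mol at ωB97X-D/def2-SVP and 23.4 kcal/mol at ωB97M-V/def2-TZVP. The blind forecast of 26.0 kcal/mol for the barrier in electronic energy above the complex of the two partners at ωB97M-V/def2-TZVP//B3LYP-D3(BJ)/def2-SVP in the gas phase came out 2.6 kcal/mol too high.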